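I start at the reactant end of the path, with every drawn bond of the reactant in place. The step as drawn runs `O=[C:9]1[C@H:6]2C[C@H](c3ccccn3)[C@H:5]([CH:1]=[CH:7]2)[O:8]1>>O=[C:9]=[O:8].c1ccc([C@H]2C[CH:6]=[CH:7][CH:1]=[CH:5]2)nc1`. As drawn, from left to right, this step is a retro-Diels-Alder loss of carbon dioxide from the bicyclic adduct of a 2-pyrone and an alkene.

I read the reactant atom by atom. C5 and C6 are the two bridgeheads. Three bridges join them, each of two atoms. One bridge is C1 and C7, with a double bond between them. One is O8 and C9, the ester link, and C9 also carries the carbonyl oxygen. The third is a methylene group, bonded to C6, and the carbon that bears the pyridine ring, bonded to C5. Each ring made by two of the bridges has six atoms.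

Now the changes that the drawing demands. Two bonds break: C6-C9 and C5-O8. C9, O8 and the carbonyl oxygen leave as carbon dioxide. O8-C9 rises to a double bond. C7-C1 drops to a single bond. C6-C7 and C1-C5 each rise to a double bond. The carbon ring that stays behind has six atoms and two double bonds, and it still carries the pyridine ring.

I fix my terms before I follow the path. Unless something else is named, barriers are counted from the minimum at the reactant end of the path and given in electronic energy, in the gas phase, at B3LYP-D3(BJ)/def2-SVP. By bond order is meant the Wiberg bond order in the IAO basis, by charge the IAO charge.

The two bonds to watch are C6-C9 and C5-O8. The point at 4% of the stretch of the path in which the bonds change has an electronic energy at B3LYP-D3(BJ)/def2-SVP in the gas phase of 9.9 kcal/mol above the minimum at the reactant end of the path, with 1.53 Å for C6-C9 (bond order 0.92), 1.65 Å for C5-O8 (0.80).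

Do C6-C9 and C5-O8 break together or one after the other? Along the path C6-C9 lags behind C5-O8. C5-O8 reaches half of its change at 38% of the stretch of the path in which the bonds change, and C6-C9 reaches half of its change at 60% of that stretch. Along the path the bonds change in one stage.

Where, on the stretch in which C6-C9 and C5-O8 change, does the transition state lie? The transition state comes at 51% of the stretch of the path in which the bonds change.

How much of their change in bond order have C6-C9 and C5-O8 made at the transition state? The two breaking bonds have made 54% of their change in bond order at the transition state, on average: by that measure (under 40% early, over 60% late) it is central; where it lies on the way, in per cent of the stretch, is another measure.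

How high is the barrier on the way to breaking C6-C9 and C5-O8? The calculation gives a barrier that comes to 31.7 kcal/mol in electronic energy above the minimum at the reactant end of the path at B3LYP-D3(BJ)/def2-SVP in the gas phase. Right beside it stands a barrier that comes to 38.6 kcal/mol in electronic energy above the minimum at the reactant end of the path at ωB97M-V/def2-TZVP//B3LYP-D3(BJ)/def2-SVP in the gas phase.

I turn to C6-C9 and C5-O8 at the transition state itself. The point at 51% of the stretch of the path in which the bonds change has an electronic energy at B3LYP-D3(BJ)/def2-SVP in the gas phase of 31.7 kcal/mol above the minimum at the reactant end of the path, with 1.77 Å for C6-C9 (bond order 0.61), 2.21 Å for C5-O8 (0.26).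

From the point at 51% of that stretch the energy has 38.7 kcal/mol yet to fall to the minimum at the product end of the path. The step has a -7.0 kcal/mol reaction energy in electronic energy between the minima at the two ends of the path at B3LYP-D3(BJ)/def2-SVP in the gas phase.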